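Bonds to make and break, by atom label, all read off this drawing: `C/[CH:6]=[CH:3]/[CH:2]=[CH:5]/Cl.C[CH:1]=[O:8]>>C[C@@H:6]1[CH:3]=[CH:2][C@H:5](Cl)[O:8][C@@H:1]1C`. The step drawn here, read from left to right, is a hetero-Diels-Alder reaction of a diene with a heterodienophile. Two bonds have to form, C6-C1 and C5-O8, and none breaks outright. The other four change order: C6-C3, C2-C5 and C1-O8 each drops to a single bond, and C3-C2 rises to a double bond.

Now the partners. The diene is `C/[CH:6]=[CH:3]/[CH:2]=[CH:5]/Cl`, an open chain with its two double bonds at C6-C3 and C2-C5, joined through C3-C2, both drawn trans. Note the ends, they are not alike: C6 carries a methyl group and one hydrogen, C5 carries a chlorine and one hydrogen. The inner carbons C3 and C2 carry one hydrogen each. The heterodienophile is `C[CH:1]=[O:8]`, acetaldehyde. Its carbon C1 carries a methyl group and one hydrogen, and O8 is the carbonyl oxygen, with nothing on it beyond C1.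

So the pairing as drawn is methyl end to carbonyl carbon and chlorine end to oxygen: C6 joins C1, C5 joins O8. At the saddle point the reacting atoms form a ring of six atoms, and the transition state is endo.

The product is `C[C@@H:6]1[CH:3]=[CH:2][C@H:5](Cl)[O:8][C@@H:1]1C`. New in it are a ring closed through O8, with C3-C2 as its one double bond, and three stereocentres as drawn: C5 now bears O8 beside its chlorine, C1 bears O8 by a single bond beside its methyl group, and C6 bears C1 beside its methyl group.

Counted from the separated molecules: electronic energies, gas phase, geometries from B3LYP-D3(BJ)/def2-SVP throughout. This step's barrier reads 26.3 kcal/mol at M06-2X/def2-TZVP and 26.4 kcal/mol at ωB97M-V/def2-TZVP, a move by +0.1 kcal/mol. Among the 638 steps of its class computed alike the median move is -0.2 kcal/mol; between -1.2 kcal/mol and +0.8 kcal/mol lie eight of ten: this step lies inside that span. Between M06-2X/def2-TZVP and ωB97M-V/def2-TZVP the class's median move is small, -0.2 kcal/mol: on a next step of this class computed alike it is the allowance that counts: 1.0 kcal/mol around the barrier at M06-2X/def2-TZVP with the median added, as in eight of ten or more of these steps. This step's own sum, 26.1 kcal/mol, misses its barrier at ωB97M-V/def2-TZVP by 0.3 kcal/mol: within the allowance.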